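The structure `C[C@H:2]1[C:1](=O)[CH:6]=[C:5]1C1CCC1` is a cyclobutenone that carries a cyclobutyl substituent. Its ketone carbon is C1, with the ring neighbours C2 and C6. C2 is a saturated stereocentre bearing a methyl group and a hydrogen. C6 bears one hydrogen and is joined by a double bond to C5. C5 bears the cyclobutyl group and closes the ring to C2. The drawn reaction is `C[C@H:2]1[C:1](=O)[CH:6]=[C:5]1C1CCC1>>C/[CH:2]=[C:5](\C1CCC1)[CH:6]=[C:1]=O`. One bond breaks, C1-C2, the ring bond between the ketone carbon and the carbon with the methyl group. The ring opens to a chain. C1-C6 rises to a double bond, and C1 ends as a ketene carbon, doubly bonded to both oxygen and C6. C5-C2 rises to a double bond, and C6-C5 drops to a single bond. The cyclobutyl ring appears unchanged on both sides of the arrow. The configuration at C2 is gone from the product, and the geometry of the new double bond stands in its place.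

That geometry marks the fork. In the E-alkene `C/C=C(/C=C=O)C1CCC1`, the methyl group is trans to the ketene arm across the new double bond. In the Z-alkene `C/C=C(\C=C=O)C1CCC1`, the two are cis. The drawn bond changes are identical on the two paths, and each path is one step over one transition state. How high is that transition state on each path? How far has the breaking bond come at each saddle point? And where do the two alkenes lie in energy?

Energies are given in electronic energy at ωB97M-V/def2-TZVP//B3LYP-D3(BJ)/def2-SVP in the gas phase, unless something else is named, and a barrier is counted from the reactant at its lowest located minimum. Now the two barriers. From the E-alkene path to the Z-alkene path the barrier in electronic energy above the reactant at its lowest located minimum at ωB97M-V/def2-TZVP//B3LYP-D3(BJ)/def2-SVP in the gas phase goes up by 3.7 kcal/mol, from 28.8 kcal/mol to 32.5 kcal/mol. Of the two alkene geometries, the calculation ranks the paths plainly: the E-alkene path is favoured over the Z-alkene path, of the paths computed.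

Next comes the breaking bond itself. Bond orders are Wiberg bond orders in the IAO basis, at B3LYP-D3(BJ)/def2-SVP. How long is C1-C2 at each saddle point, and what share of its change has it made there? The two paths are about the same in the C1-C2 distance and the share of its change in bond order that C1-C2 has made, all at the transition state. Where does each transition state stand along its own path? The transition state is central in both paths.

The two paths end at different alkenes, and the energy of each end can be set beside the reactant. The reaction energy in electronic energy between the reactant and the product, each at its lowest located minimum at ωB97M-V/def2-TZVP//B3LYP-D3(BJ)/def2-SVP in the gas phase on the E-alkene path, 3.1 kcal/mol, is higher than that on the Z-alkene path, 1.4 kcal/mol. A last look returns to the barriers, now as they stand on the geometry calculation itself: the barrier in electronic energy above the reactant at its lowest located minimum at B3LYP-D3(BJ)/def2-SVP in the gas phase on the E-alkene path, 25.8 kcal/mol, is lower than that on the Z-alkene path, 29.5 kcal/mol.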